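The forecaster's first thought on seeing `C(Oc1[c:5]([cH:4][cH:8]c(c1)Cl)Oc1c2ccc(cc2cc(Cl)c1)C#N)Cn1ccc(=O)[nH]c1=O.[CH3:7]>>Clc1cc(c2c(c1)cc(C#N)cc2)O[C:5]1[C@H:4]([CH:8]C(Cl)=CC=1OCCn1ccc([nH]c1=O)=O)[CH3:7]` was that C4 would change from planar to tetrahedral. What happens here is an attack of a small carbon radical at a ring carbon of a six-membered aromatic ring. The forecaster reasoned that the unpaired electron would spread over the other five ring carbons. No bond would break, but the ring should give up its aromatic stabilization, and that cost should create the barrier. The new carbon-carbon sigma bond should more than repay it, so the forecaster expected the step to be exothermic.

The forecaster assumed that the barrier would stay close to the one for methyl radical addition to plain benzene, with the substituents changing it only slightly. The oxygen groups should give the forming radical a small stabilization, and the twisted aryloxy group next to C4 should take a little of that back. Dispersion attraction between the methyl radical and the large substrate should lower the barrier slightly as well. The forecaster concluded that the barrier would lie a little below the benzene value. With an exothermic step the transition state should be early, and C4-C7 should be long there.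

The drawing gives a chemist the bonds to watch. C4-C7 forms, and C4-C8 and C5-C4 each drop to a single bond. In the reactant C4 is a ring carbon bearing hydrogen, set between C5 with its aryloxy group and C8. In the product it carries the methyl group as well.

The next thing a chemist wants to know is the price of the step. As for how the figures were obtained, the measure is gas-phase electronic energy, from the separated molecules. Energies and coordinates come from a neural network potential, OrbMol v2. The step faces an 8.7 kcal/mol barrier. The blind forecast of 8.5 kcal/mol for the barrier proved 0.2 kcal/mol too low. The same step comes out with a -15.7 kcal/mol reaction energy, between the separated, relaxed molecules of both sides. The path began from a single starting conformer.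

Now for the ring. The calculation returns a C4-C8 length of 1.39 Å at the path's start and C5-C4 at 1.38 Å in the path's first minimum. Next come C4-C8 at 1.42 Å in the transition state and C5-C4 at 1.40 Å at the transition state. Then come C4-C8 at 1.50 Å at the path's product end and C5-C4 at 1.49 Å at the product end of the path.

That leaves the new bond between C4 and the methyl carbon C7. The optimised structures have C4-C7 of length 1.54 Å at the product end and C4-C7 at 2.17 Å in the transition structure. The forecast of 2.29 Å for C4-C7 came out 0.12 Å too long. The potential was built to copy ωB97M-V/def2-TZVPD. To agree with DFT on similar steps, the energy of the separated reactants was raised by four tenths of a kcal/mol.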